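`Fc1ccc([N:3]=[N+:6]=[N-:8])cc1.CN(C)[CH:4]=[CH2:9]`

I start with what is drawn. N3 carries the fluorinated aryl ring, N6 is the middle of the azide chain, and N8 is its bare end. C4 carries the dimethylamino group, and C9 is a bare methylene end. The step is `Fc1ccc([N:3]=[N+:6]=[N-:8])cc1.CN(C)[CH:4]=[CH2:9]>>CN(C)[C@@H:4]1[N:3](c2ccc(F)cc2)[N:6]=[N:8][CH2:9]1`. Two bonds form, N3-C4 and N8-C9. As drawn, from left to right, this step is a 1,3-dipolar cycloaddition of an azide to an alkene.

What should the climb cost? The forecaster reasoned that the amino lone pair would make this alkene a much better partner than a plain one. It reasoned that the fluorine would help the azide slightly. The forecaster expected a barrier below that of a typical azide-alkene addition. What about the energy of the whole step? The forecaster reasoned that two pi bonds would be traded for two sigma bonds. It thought the ring and the lost azide delocalisation would cost something. It concluded that the step should clearly release energy.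

Now I need a number. Energies are given in electronic energy at ωB97M-V/def2-TZVP//B3LYP-D3(BJ)/def2-SVP in the gas phase and a barrier is counted from the separated molecules, unless something else is named. The calculation finds a 13.6 kcal/mol barrier in electronic energy above the separated molecules at ωB97M-V/def2-TZVP//B3LYP-D3(BJ)/def2-SVP in the gas phase. As to the climb, the blind forecast of 14.0 kcal/mol for the barrier in electronic energy above the separated molecules at ωB97M-V/def2-TZVP//B3LYP-D3(BJ)/def2-SVP in the gas phase was 0.4 kcal/mol too high, which counts as a hit.

I go through the kinds of energy, one at a time. Zero-point energy brings me to a 14.8 kcal/mol barrier in electronic energy with zero-point energy above the separated molecules at ωB97M-V/def2-TZVP//B3LYP-D3(BJ)/def2-SVP in the gas phase. Enthalpy brings a 14.4 kcal/mol barrier in enthalpy above the separated molecules at ωB97M-V/def2-TZVP//B3LYP-D3(BJ)/def2-SVP in the gas phase. Free energy brings a 27.0 kcal/mol barrier in free energy (harmonic, 1 atm) above the separated molecules at ωB97M-V/def2-TZVP//B3LYP-D3(BJ)/def2-SVP in the gas phase. Next come the low modes. Under Grimme's treatment, each vibration's entropy lies between that of a harmonic oscillator and that of a free rotor, the softer the vibration the closer to the rotor, while zero-point energy and enthalpy stay harmonic. That treatment yields a 28.1 kcal/mol barrier in free energy (low modes after Grimme, 1 atm) above the separated molecules at ωB97M-V/def2-TZVP//B3LYP-D3(BJ)/def2-SVP in the gas phase. Now I switch the standard state and get a 25.1 kcal/mol barrier in free energy (harmonic, 1 M) above the separated molecules at ωB97M-V/def2-TZVP//B3LYP-D3(BJ)/def2-SVP in the gas phase. With both changes I reach a 26.2 kcal/mol barrier in free energy (low modes after Grimme, 1 M) above the separated molecules at ωB97M-V/def2-TZVP//B3LYP-D3(BJ)/def2-SVP in the gas phase.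

Next I keep the geometries and change the level. One set of structures, the saddle point and the minima on both sides as optimised at B3LYP-D3(BJ)/def2-SVP, gives a barrier in electronic energy above the separated molecules in the gas phase of 6.9 kcal/mol at B3LYP-D3(BJ)/def2-SVP, 4.2 kcal/mol at B3LYP-D3(BJ)/6-31G(d), 15.7 kcal/mol at M06-2X/def2-TZVP and 13.6 kcal/mol at ωB97M-V/def2-TZVP. I set two of these beside the geometry's own level. With B3LYP-D3(BJ)/def2-SVP as the reference, B3LYP-D3(BJ)/6-31G(d)//B3LYP-D3(BJ)/def2-SVP gives a barrier, counted from the separated molecules, that is 2.7 kcal/mol lower, in electronic energy in the gas phase. Next, with B3LYP-D3(BJ)/def2-SVP as the reference, M06-2X/def2-TZVP//B3LYP-D3(BJ)/def2-SVP gives a barrier, counted from the separated molecules, that is 8.8 kcal/mol higher, in electronic energy in the gas phase.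

Last comes the medium. I take toluene first, and the barrier, counted from the separated molecules, moves by 0.5 kcal/mol on the way from the gas phase into a conductor-like polarizable continuum model of toluene, at B3LYP-D3(BJ)/def2-SVP, in electronic energy: the two values count as about the same. With the second model of that solvent, the barrier, counted from the separated molecules, falls by 1.9 kcal/mol on the way from the gas phase into the SMD (solvation model based on density) continuum model of toluene, at B3LYP-D3(BJ)/def2-SVP, in electronic energy. I turn to acetonitrile, and the barrier, counted from the separated molecules, falls by 1.1 kcal/mol on the way from the gas phase into a conductor-like polarizable continuum model of acetonitrile, at B3LYP-D3(BJ)/def2-SVP, in electronic energy. With its second model, the barrier, counted from the separated molecules, falls by 2.8 kcal/mol on the way from the gas phase into the SMD (solvation model based on density) continuum model of acetonitrile, at B3LYP-D3(BJ)/def2-SVP, in electronic energy.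

Where does the step lead? The path has a -17.1 kcal/mol reaction energy in electronic energy between the minima at the two ends of the path at B3LYP-D3(BJ)/def2-SVP in the gas phase. It also has a -22.5 kcal/mol reaction energy in electronic energy between the minima at the two ends of the path at ωB97M-V/def2-TZVP//B3LYP-D3(BJ)/def2-SVP in the gas phase. The two sides show a -28.5 kcal/mol reaction energy in electronic energy between the separate, relaxed molecules of the two sides at ωB97M-V/def2-TZVP//B3LYP-D3(BJ)/def2-SVP in the gas phase. The blind forecast of -30.0 kcal/mol for the reaction energy in electronic energy between the separate, relaxed molecules of the two sides at ωB97M-V/def2-TZVP//B3LYP-D3(BJ)/def2-SVP in the gas phase was 1.5 kcal/mol too low, which counts as a hit.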